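The reacting centres of `C[S:3]CC1CC1.C/C=C/[CH2:5][Cl:9]>>C/C=C/[CH2:5][S@+:3](C)CC1CC1.[Cl-:9]` are S3 and C5. S3 carries a methyl group and a cyclopropylmethyl group. C5 is a methylene carbon that bears Cl9 and stands next to a trans carbon-carbon double bond, whose other end carries a methyl group. The bond S3-C5 forms and C5-Cl9 breaks. S3 then carries three carbon groups and a positive charge, and Cl9 leaves as a chloride anion.

As drawn, from left to right, this step is a bimolecular alkylation of a sulfide by an alkyl halide to a sulfonium salt.

The forecaster thought that neither group on sulfur should withdraw electrons strongly. The forecaster reasoned that soft, polarizable sulfur should be a good match for the soft carbon C5. The forecaster expected the adjacent double bond to stabilise the partial positive charge developing at C5 in the transition state. Chloride was expected to be a good leaving group. The forecaster argued that the surrounding medium should solvate the emerging ions and ease the barrier. The forecaster concluded that the barrier should stay below that of a plain primary alkyl chloride. The forecaster reasoned that the ions would still count as unpaired species, so the reaction energy should be positive.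

From here on, the level is ωB97M-V/def2-TZVP//B3LYP-D3(BJ)/ma-def2-SVP (with p functions on hydrogen) in a conductor-like polarizable continuum model of acetonitrile and the energies are given in electronic energy, unless something else is named; a barrier is counted from the separated molecules; the geometries were optimised in that medium too. The calculation gives a 15.9 kcal/mol barrier in electronic energy above the separated molecules at ωB97M-V/def2-TZVP//B3LYP-D3(BJ)/ma-def2-SVP (with p functions on hydrogen) in a conductor-like polarizable continuum model of acetonitrile. On the height of the climb, the blind forecast of 21.0 kcal/mol for the barrier in electronic energy above the separated molecules at ωB97M-V/def2-TZVP//B3LYP-D3(BJ)/ma-def2-SVP (with p functions on hydrogen) in a conductor-like polarizable continuum model of acetonitrile came out 5.1 kcal/mol too high.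

One saddle point can carry several such numbers, and the kind of energy is the first thing to vary. The next kind brings a 16.0 kcal/mol barrier in electronic energy with zero-point energy above the separated molecules at ωB97M-V/def2-TZVP//B3LYP-D3(BJ)/ma-def2-SVP (with p functions on hydrogen) in a conductor-like polarizable continuum model of acetonitrile. Behind this stands a comparison at the geometry level: going from electronic energy to electronic energy with zero-point energy at B3LYP-D3(BJ)/ma-def2-SVP (with p functions on hydrogen) in a conductor-like polarizable continuum model of acetonitrile moves the barrier, counted from the separated molecules, by 0.1 kcal/mol, which counts as about the same. The enthalpy of activation is the heat taken up at constant pressure in going from the starting molecules to the saddle point. Enthalpy shows a 16.3 kcal/mol barrier in enthalpy above the separated molecules at ωB97M-V/def2-TZVP//B3LYP-D3(BJ)/ma-def2-SVP (with p functions on hydrogen) in a conductor-like polarizable continuum model of acetonitrile.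

The harmonic free energy brings a 26.7 kcal/mol barrier in free energy (harmonic, 1 atm) above the separated molecules at ωB97M-V/def2-TZVP//B3LYP-D3(BJ)/ma-def2-SVP (with p functions on hydrogen) in a conductor-like polarizable continuum model of acetonitrile. Going from electronic energy to free energy (harmonic, 1 atm) at B3LYP-D3(BJ)/ma-def2-SVP (with p functions on hydrogen) in a conductor-like polarizable continuum model of acetonitrile raises the barrier, counted from the separated molecules, by 10.8 kcal/mol. The treatment of the low modes after Grimme gives a 28.3 kcal/mol barrier in free energy (low modes after Grimme, 1 atm) above the separated molecules at ωB97M-V/def2-TZVP//B3LYP-D3(BJ)/ma-def2-SVP (with p functions on hydrogen) in a conductor-like polarizable continuum model of acetonitrile. A change of standard state takes the harmonic value to a 24.8 kcal/mol barrier in free energy (harmonic, 1 M) above the separated molecules at ωB97M-V/def2-TZVP//B3LYP-D3(BJ)/ma-def2-SVP (with p functions on hydrogen) in a conductor-like polarizable continuum model of acetonitrile. The same change, applied to the treatment after Grimme, gives a 26.4 kcal/mol barrier in free energy (low modes after Grimme, 1 M) above the separated molecules at ωB97M-V/def2-TZVP//B3LYP-D3(BJ)/ma-def2-SVP (with p functions on hydrogen) in a conductor-like polarizable continuum model of acetonitrile.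

All of these barriers start from the separated molecules. A second zero for the same saddle point brings a 19.6 kcal/mol barrier in electronic energy above the complex of the two partners at ωB97M-V/def2-TZVP//B3LYP-D3(BJ)/ma-def2-SVP (with p functions on hydrogen) in a conductor-like polarizable continuum model of acetonitrile. Enthalpy on that zero shows an 18.5 kcal/mol barrier in enthalpy above the complex of the two partners at ωB97M-V/def2-TZVP//B3LYP-D3(BJ)/ma-def2-SVP (with p functions on hydrogen) in a conductor-like polarizable continuum model of acetonitrile. The free energy with low modes after Grimme carries a 19.4 kcal/mol barrier in free energy (low modes after Grimme, 1 M) above the complex of the two partners at ωB97M-V/def2-TZVP//B3LYP-D3(BJ)/ma-def2-SVP (with p functions on hydrogen) in a conductor-like polarizable continuum model of acetonitrile.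

How far apart the two zeros lie is the remaining question about the start of the count. Counted from the complex of the two partners the barrier in electronic energy at B3LYP-D3(BJ)/ma-def2-SVP (with p functions on hydrogen) in a conductor-like polarizable continuum model of acetonitrile is 4.9 kcal/mol higher than counted from the separated molecules. One caution: in a basis of this size each partner borrows the other's basis functions once the two are close, which lowers the complex and the transition state by a few kcal/mol against the separated molecules (basis-set superposition).

Where the step leads is the last matter, with the sulfonium cation and the chloride anion on the right-hand side. Regarding the energy of the whole step, the blind forecast of 4.0 kcal/mol for the reaction energy in electronic energy between the separate, relaxed molecules of the two sides at ωB97M-V/def2-TZVP//B3LYP-D3(BJ)/ma-def2-SVP (with p functions on hydrogen) in a conductor-like polarizable continuum model of acetonitrile came out 7.2 kcal/mol too high. The two sides have a reaction energy in electronic energy between the separate, relaxed molecules of the two sides at ωB97M-V/def2-TZVP//B3LYP-D3(BJ)/ma-def2-SVP (with p functions on hydrogen) in a conductor-like polarizable continuum model of acetonitrile that comes to -3.2 kcal/mol. The path shows a reaction energy in electronic energy between the minima at the two ends of the path at ωB97M-V/def2-TZVP//B3LYP-D3(BJ)/ma-def2-SVP (with p functions on hydrogen) in a conductor-like polarizable continuum model of acetonitrile that comes to -2.6 kcal/mol. The same minima have a reaction energy in electronic energy between the minima at the two ends of the path at B3LYP-D3(BJ)/ma-def2-SVP (with p functions on hydrogen) in a conductor-like polarizable continuum model of acetonitrile that comes to -7.3 kcal/mol.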